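`COC(=O)C[C:3](=[O:11])[OH:2].[O:8]=[CH:4][OH:7]`

On seeing the two structures, the forecaster pictured two carboxylic acids paired in a ring with both acidic protons crossing in one concerted event. Partner A is `COC(=O)CC(=O)O`, which bears O2, C3, H2 and O11, and partner B is `O=CO`, which bears C4, O7, O8 and H7.

Reading the drawing for myself: H2 leaves O2 for O8, and H7 leaves O7 for O11. So H2-O8 and O11-H7 form, while H2-O2 and H7-O7 break. O2-C3 and C4-O7 rise to double bonds, and C3-O11 and O8-C4 drop to single bonds. Every changing bond sits in the two carboxyl groups: O2, C3 and O11 on partner A, and C4, O7 and O8 on partner B. The ester group and the methylene carbon of partner A stand outside the list of changing bonds. Both sides of the drawn equation hold the same two molecules.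

The forecaster reasoned that two acids of similar strength should move their protons nearly in step. It concluded that the transition state should be central, midway between the two arrangements. It thought that each travelling hydrogen should stand close to equidistant from its two oxygens. The forecaster judged that the ester group, one carbon removed, would disturb this symmetry only slightly. It expected H2-O2 to be marginally shorter than O11-H7 because partner A should be the more acidic of the two.

For the height, the forecaster assumed that the two acids would first bind into a strong cyclic pair. The intrinsic barrier for moving the protons inside that pair should be low. The forecaster reasoned that the binding should largely cancel it, and that the saddle point should lie slightly above the separated molecules. It expected a small positive barrier.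

On to the calculation, with three things to go through in turn: the lengths, the look of the saddle point, and the height. The path has a single stage, and its saddle point carries a single imaginary frequency of 1310i cm-1.

What do the bonds to the moving hydrogens look like at the two ends of the path? The two bonds that break begin as H2-O2 at 1.01 Å at the reactant end of the path and H7-O7 at 1.01 Å. The two that form end as H2-O8 at 1.01 Å at the product end of the path and O11-H7 at 1.01 Å.

Now the saddle point. Between H7 and O11 the optimised structure has O11-H7 at 1.22 Å at the transition state. The forecast of 1.22 Å for O11-H7 is exactly the calculated value and counts as a hit. Next comes H2-O2 at 1.22 Å. The forecast of 1.20 Å for H2-O2 is 0.02 Å shorter than the calculated value and counts as a hit. The other two bonds of the exchange stand at H2-O8 at 1.21 Å and H7-O7 at 1.20 Å.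

How far have the bonds come at that point? Charges are IAO charges and bond orders are Wiberg bond orders in the IAO basis, at B3LYP-D3(BJ)/ma-def2-SVP (with p functions on hydrogen). The bond order of H2-O8 at the transition state, 0.43, and that of O11-H7, 0.42, are about the same. The bond order of H2-O2 at the transition state, 0.42, and that of H7-O7, 0.44, are about the same. Around C3 the carbon-oxygen pair shows a bond order of 1.42 for O2-C3 at the transition state and a bond order of 1.43 for C3-O11. Around C4 the pair shows a bond order of 1.45 for C4-O7 and a bond order of 1.45 for O8-C4. The two partners carry a net charge of -0.01 e on partner A at the transition state and a net charge of 0.01 e on partner B at the transition state. Along the path H2-O8 and O11-H7 change together, and along the path H2-O2 and H7-O7 change together. The four forming and breaking bonds have made 50% of their change in bond order on average at the transition state, with a synchronicity of 0.98 at the transition state. The blind forecast that the transition state would be central holds: the saddle point is central.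

That leaves the energy. Energies are given in electronic energy at ωB97M-V/def2-TZVP//B3LYP-D3(BJ)/ma-def2-SVP (with p functions on hydrogen) in a conductor-like polarizable continuum model of water, unless something else is named, and a barrier is counted from the separated molecules; the geometries were optimised in that medium too. For the step overall the calculation gives a reaction energy of 0.0 kcal/mol in electronic energy between the separate, relaxed molecules of the two sides at ωB97M-V/def2-TZVP//B3LYP-D3(BJ)/ma-def2-SVP (with p functions on hydrogen) in a conductor-like polarizable continuum model of water.

What does it cost to bring the partners into their saddle-point shapes, and what comes back? The electronic distortion energy of partner A at B3LYP-D3(BJ)/ma-def2-SVP (with p functions on hydrogen) in a conductor-like polarizable continuum model of water, 24.8 kcal/mol, is larger than that of partner B, 22.0 kcal/mol. Set against that cost is an electronic interaction energy of -53.1 kcal/mol between the two distorted partners at the transition state at B3LYP-D3(BJ)/ma-def2-SVP (with p functions on hydrogen) in a conductor-like polarizable continuum model of water. On the orbital side, the gap from the HOMO of partner B to the LUMO of partner A at B3LYP-D3(BJ)/ma-def2-SVP (with p functions on hydrogen), 7.7 eV, is larger than the gap from the HOMO of partner A to the LUMO of partner B at B3LYP-D3(BJ)/ma-def2-SVP (with p functions on hydrogen), 7.4 eV. The medium enters as well: going from the gas phase to a conductor-like polarizable continuum model of water at B3LYP-D3(BJ)/ma-def2-SVP (with p functions on hydrogen), both on the geometries optimised in a conductor-like polarizable continuum model of water, in electronic energy, raises the barrier, counted from the separated molecules, by 7.9 kcal/mol.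

How high does the saddle point stand? For the height itself, keeping the structures of the saddle point and of the minima on both sides as B3LYP-D3(BJ)/ma-def2-SVP (with p functions on hydrogen) gave them, the barrier in electronic energy above the separated molecules in a conductor-like polarizable continuum model of water is -6.4 kcal/mol at B3LYP-D3(BJ)/ma-def2-SVP (with p functions on hydrogen), -4.2 kcal/mol at M06-2X/def2-TZVP, -6.5 kcal/mol at PBE0-D3(BJ)/def2-TZVP, -2.5 kcal/mol at ωB97X-D/def2-TZVP and -2.9 kcal/mol at ωB97M-V/def2-TZVP. The blind forecast of 1.5 kcal/mol for the barrier in electronic energy above the separated molecules at ωB97M-V/def2-TZVP//B3LYP-D3(BJ)/ma-def2-SVP (with p functions on hydrogen) in a conductor-like polarizable continuum model of water lies 4.4 kcal/mol over the calculated value.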